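`[CH:2]#[N+:9][NH-:6].C/[CH:5]=[N:7]/c1ccc(C(F)(F)F)cc1`

Start with the ring of five reacting atoms: C2, N9, N6, C5 and N7. You have them in the reaction as drawn: `[CH:2]#[N+:9][NH-:6].C/[CH:5]=[N:7]/c1ccc(C(F)(F)F)cc1>>C[C@@H:5]1[NH:6][N:9]=[CH:2][N:7]1c1ccc(C(F)(F)F)cc1`. As drawn, from left to right, this step is a 1,3-dipolar cycloaddition of a nitrile imine to an imine.

What can you read off the structures? On the left, C2 is triply bonded to N9, N9 carries a formal positive charge, and N6 carries a formal negative one. In the second partner, C5 bears a methyl group and is doubly bonded to N7, and N7 bears a benzene ring with a trifluoromethyl group. Which bonds must change? Two bonds form: C2-N7 and N6-C5. N7-C5 drops to a single bond. C2-N9 is drawn triple on the left and double on the right. The product is a ring of five atoms, with a hydrogen still on N6.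

Now for the questions. How high is the barrier at this saddle point? And when someone quotes "the barrier", which number do they mean? You need a convention for that: what follows is electronic energy at ωB97M-V/def2-TZVP on geometries from B3LYP-D3(BJ)/def2-SVP in the gas phase wherever nothing else is named, with each barrier counted from the complex of the two partners. For this saddle point, the calculation gives a barrier of 11.4 kcal/mol in electronic energy above the complex of the two partners at ωB97M-V/def2-TZVP//B3LYP-D3(BJ)/def2-SVP in the gas phase.

What do other levels say about the very same structures? On the geometries optimised at B3LYP-D3(BJ)/def2-SVP, the saddle point's and those of the minima on both sides, the barrier in electronic energy above the complex of the two partners in the gas phase comes to 10.2 kcal/mol at B3LYP-D3(BJ)/def2-SVP, 9.2 kcal/mol at B3LYP-D3(BJ)/6-31G(d), 11.4 kcal/mol at B3LYP-D3(BJ)/def2-TZVP and 11.4 kcal/mol at ωB97M-V/def2-TZVP. Now set the two other levels of that functional against the level of the geometry itself. Take one of them: going from B3LYP-D3(BJ)/def2-SVP to B3LYP-D3(BJ)/6-31G(d)//B3LYP-D3(BJ)/def2-SVP, in electronic energy in the gas phase, moves the barrier, counted from the complex of the two partners, by 1.0 kcal/mol, which counts as about the same. And the other one? Going from B3LYP-D3(BJ)/def2-SVP to B3LYP-D3(BJ)/def2-TZVP//B3LYP-D3(BJ)/def2-SVP, in electronic energy in the gas phase, raises the barrier, counted from the complex of the two partners, by 1.2 kcal/mol.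

Where does the step lead? The step shows a -51.7 kcal/mol reaction energy in electronic energy between the minima at the two ends of the path at B3LYP-D3(BJ)/def2-SVP in the gas phase. It also shows a -55.9 kcal/mol reaction energy in electronic energy between the minima at the two ends of the path at ωB97M-V/def2-TZVP//B3LYP-D3(BJ)/def2-SVP in the gas phase.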